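`CC(=O)[C:4]#[N+:7][O-:8].C1C[C:5](=[O:2])C1`

An acetyl group sits directly on C4, the carbon end of the nitrile oxide `CC(=O)C#[N+][O-]`, and C5, the carbonyl carbon of cyclobutanone `O=C1CCC1`, stands in a four-membered ring with a methylene group on each side. The reaction as drawn is `CC(=O)[C:4]#[N+:7][O-:8].C1C[C:5](=[O:2])C1>>CC(=O)[C:4]1=[N:7][O:8][C:5]2(CCC2)[O:2]1`. As drawn, from left to right, this step is a 1,3-dipolar cycloaddition of a nitrile oxide to a carbonyl group. In the nitrile oxide, C4 is triple-bonded to N7, which carries a formal positive charge, and N7 is singly bonded to O8, which carries a formal negative charge. The ketone brings its double bond between C5 and O2. The two ends of the chain C4, N7, O8 meet the carbonyl group crosswise: C4-O2 forms from the nitrile carbon to the carbonyl oxygen, and O8-C5 forms from the oxide oxygen to the carbonyl carbon. C4-N7 drops to a double bond, and O2-C5 drops to a single bond. The product has a new five-membered ring, and N7 and O8 carry no formal charge in it. C4 now bears the acetyl group, O2 and its double bond to N7. C5 now bears O2, O8 and the two methylene groups, and it is the spiro centre shared by the new ring and the four-membered ring. Barriers from the separated molecules, in electronic energy, in the gas phase, on geometries optimised at B3LYP-D3(BJ)/def2-SVP. +2.6 kcal/mol: by so much this step's barrier moves from B3LYP-D3(BJ)/def2-SVP, 9.8 kcal/mol, to ωB97M-V/def2-TZVP, 12.4 kcal/mol. For that change the class's median is +2.2 kcal/mol over 69 steps computed alike; eight of ten lie between +1.5 kcal/mol and +3.0 kcal/mol; this step lies inside that span. The barrier at ωB97M-V/def2-TZVP of a next step computed alike is estimated by its barrier at B3LYP-D3(BJ)/def2-SVP with the class's median added, give or take 0.8 kcal/mol: the sum lay that near in eight of ten or more of the steps counted. Left as it stands, this step's 9.8 kcal/mol at B3LYP-D3(BJ)/def2-SVP lies 2.6 kcal/mol from its barrier at ωB97M-V/def2-TZVP; once the median is added the distance is 0.4 kcal/mol (the sum: 12.0 kcal/mol): within the allowance. This step belongs to the 69 steps counted.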